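`CC(=O)Oc1ccc[c:7]([N:1]=[N+:4]=[N-:8])[n:3]1>>CC(=O)Oc1ccc[c:7]2[n:1][n:4][n:8][n:3]12`

`c1cc(-c2ccoc2)[n:3][c:7]([N:1]=[N+:4]=[N-:8])c1>>c1cc(-c2ccoc2)[n:3]2[n:8][n:4][n:1][c:7]2c1`

Read from left to right, both reactions drawn here are of one class: each is an azide-tetrazole ring closure.

What stays the same in both reactions is the reacting core: a pyridine ring whose nitrogen N3 is bonded to C7, and on C7 an azide chain running from N1 through N4 to N8. Each reactant carries a second substituent on the other ring carbon bonded to N3. Ring closure joins the terminal azide nitrogen N8 to the ring nitrogen N3. In the acetoxy member and the 3-furyl member alike, N3-N8 forms and no bond is drawn as breaking. In the same step, C7-N1 gains double-bond character. The formal charges drawn on N4 and N8 are absent from the product.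

The one group that is changed is the second substituent. The acetoxy member has an acetyl group attached to the ring carbon through an oxygen atom; the 3-furyl member has a furan ring attached there through a carbon atom. In both members this group stands next to N3, an atom that gains a bond, and its own carbon gains or loses none. Each product is a fused bicycle: a five-membered tetrazole ring of one carbon and four nitrogen atoms shares an edge with the six-membered ring, and the changed group stays in its place.

The two barriers have the same kind of zero: the reactant at its lowest located minimum; two barriers that lie 1.0 kcal/mol or less apart count as too close to call; the barriers are given at B3LYP-D3(BJ)/def2-SVP, in the gas phase, all of them; both kinds of energy are computed on one set of geometries, optimised at B3LYP-D3(BJ)/def2-SVP, with the harmonic frequencies from there; for the free energies every molecule counts as an ideal gas at 1 atm and 298.15 K.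

In electronic energy the barrier is 22.7 kcal/mol for the acetoxy member and 19.6 kcal/mol for the 3-furyl member, a gap of 3.1 kcal/mol with the 3-furyl member as the lower.

In free energy, the acetoxy member has a barrier of 23.6 kcal/mol and the 3-furyl member one of 20.1 kcal/mol; between the two lies a gap of 3.5 kcal/mol, the 3-furyl member being the lower.

The acetoxy member's barrier moves by +0.9 kcal/mol from electronic energy to free energy, the 3-furyl member's by +0.5 kcal/mol: the gap (the 3-furyl member's barrier less the acetoxy member's) goes from -3.1 kcal/mol to -3.5 kcal/mol and so moves by 0.4 kcal/mol.

For the 442 pairs counted in this class, which 386 reactions make up, a single barrier moves by a median of 0.3 kcal/mol, the gap of a pair by a median of 0.1 kcal/mol, signs left aside; eight of ten gaps stay within 0.3 kcal/mol; 85 of the pairs have a gap that is called in electronic energy: in free energy the order is kept in 82 of these, turned round in none and too close to call in 3; the count takes in this pair too.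

Should a further pair of this class come up, the gap in electronic energy stands for the gap in free energy, give or take 0.3 kcal/mol in eight cases of ten; a barrier by itself moves by 0.3 kcal/mol in the median, at least twice as far as a gap (0.1 kcal/mol); none of these numbers says how accurate the harmonic treatment is.

Here the gap moves by 0.4 kcal/mol, which is beyond the allowance of 0.3 kcal/mol; and the order stands: the lower barrier is the 3-furyl member's in electronic energy and in free energy.

How often such an estimate holds was counted on some computed cases of the class; for further cases it may hold less often.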